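`O=[S@@:4]1[O:6][CH2:2][CH:9]=[CH:5][C@@H:7]1c1ccccc1F`

We start with what sits on the atoms that react. S4 carries three things: a doubly bonded oxygen outside the ring, the ring oxygen O6, and the ring carbon C7. C7 carries one hydrogen and a phenyl ring with a fluorine beside the point of attachment. Both S4 and C7 are drawn as stereocentres. C2 is a methylene group between O6 and C9. C9 and C5 each carry one hydrogen and share the ring's double bond, and C5 is joined to C7. Going round, the ring runs S4, O6, C2, C9, C5, C7, six atoms in all.

Here is the whole change on the board: `O=[S@@:4]1[O:6][CH2:2][CH:9]=[CH:5][C@@H:7]1c1ccccc1F>>O=[S:4]=[O:6].Fc1ccccc1/[CH:7]=[CH:5]/[CH:9]=[CH2:2]`. The step drawn here, read from left to right, is a retro-hetero-Diels-Alder loss of sulfur dioxide from a sultine to a diene.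

On the right, sulfur dioxide holds S4 and O6, and the diene runs C7, C5, C9, C2, with the fluorinated phenyl ring still on C7 and C2 now a terminal methylene. Two bonds break, C7-S4 and C2-O6. C7-C5 rises to a double bond, and C9-C2 rises to a double bond. O6-S4 rises to a double bond as well, and C5-C9 drops to a single bond.

The drawing leaves open the place and the height of the barrier, so two conventions go up on the board. For the numbers, energies are given in electronic energy at B3LYP-D3(BJ)/def2-SVP in the gas phase, unless something else is named, and a barrier is counted from the minimum at the reactant end of the path. For the bonds, by bond order is meant the Wiberg bond order in the IAO basis.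

Where on the path does the transition state lie? The transition state comes at 53% of the stretch of the path in which the bonds change.

What do C7-S4 and C2-O6 look like at that point? 53% into the stretch of the path in which the bonds change, the electronic energy at B3LYP-D3(BJ)/def2-SVP in the gas phase stands at 18.3 kcal/mol above the minimum at the reactant end of the path; C7-S4 is 2.37 Å long (bond order 0.34), C2-O6 is 1.89 Å long (0.46).

How high is the barrier? The calculation gives a barrier in electronic energy above the minimum at the reactant end of the path at B3LYP-D3(BJ)/def2-SVP in the gas phase that comes to 18.3 kcal/mol. Beside it stands a barrier in electronic energy above the minimum at the reactant end of the path at ωB97M-V/def2-TZVP//B3LYP-D3(BJ)/def2-SVP in the gas phase that comes to 23.9 kcal/mol.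

How far have the bond changes come at the transition state? Judged by how far the bond changes have come at the transition state, 56% on average (under 40% early, over 60% late), the transition state is central; the per cent of the stretch says where it lies on the way, which is another measure. Along the path the bonds change in one stage.

And what is left of C7-S4 and C2-O6 on the other side of the barrier? 99% into the stretch of the path in which the bonds change, the electronic energy at B3LYP-D3(BJ)/def2-SVP in the gas phase stands at 8.5 kcal/mol above the minimum at the reactant end of the path; C7-S4 is 2.71 Å long (bond order 0.09), C2-O6 is 2.62 Å long (0.05).

The point at 99% of that stretch is not the path's end: its energy stands 2.3 kcal/mol above the minimum at the product end of the path. The calculation finds a reaction energy of 6.2 kcal/mol in electronic energy between the minima at the two ends of the path at B3LYP-D3(BJ)/def2-SVP in the gas phase.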